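`COC(=O)[N:4]=[N+:2]=[N-:9].O=C[CH:3]=[CH2:7]>>COC(=O)[N:4]1[N:2]=[N:9][C@@H:3](C=O)[CH2:7]1`

`COC(=O)[N:4]=[N+:2]=[N-:9].C1CC([CH:3]=[CH2:7])C1>>COC(=O)[N:4]1[N:2]=[N:9][C@H:3](C2CCC2)[CH2:7]1`

The two reactions drawn here belong to one class: read from left to right, each is a 1,3-dipolar cycloaddition of an azide to an alkene.

The single change between the two structures lies on C3 of the alkene: the formyl member carries a formyl group there, and the cyclobutyl member carries a cyclobutyl ring joined through one of its carbons. The azide is the same molecule in both members: methyl azidoformate, a chain of three nitrogens, N4, N2 and N9, with a methyl ester group on N4. The alkene of the formyl member is propenal, and that of the cyclobutyl member is vinylcyclobutane; in each, C7 is the terminal methylene carbon and C3 the carbon that bears the varied group. Two bonds form in each reaction, N4-C7 and N9-C3. No bond is drawn as breaking outright, while N4-N2 drops to a single bond and C7-C3 drops to a single bond. The varied group stands directly on a reacting atom, C3, which takes up the new bond to N9. Each product is a triazoline, a ring of five atoms made up of N4, N2, N9, C3 and C7, with a double bond between N2 and N9, the ester group on N4 and the varied group on C3.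

All barriers here are electronic energies from one level, B3LYP-D3(BJ)/def2-SVP; the zero of both barriers is the separated molecules; gaps of 1.0 kcal/mol or less are left uncalled; one set of geometries, from the gas phase, serves both media.

In the gas phase one finds a barrier of 11.2 kcal/mol for the formyl member and of 13.2 kcal/mol for the cyclobutyl member: the two lie 2.0 kcal/mol apart, and the formyl member has the lower barrier.

In a conductor-like polarizable continuum model of toluene the barrier is 12.0 kcal/mol for the formyl member and 13.6 kcal/mol for the cyclobutyl member; the formyl member's is the lower by 1.6 kcal/mol.

With the change of medium the formyl member's barrier moves by +0.8 kcal/mol and the cyclobutyl member's by +0.4 kcal/mol: the gap (the cyclobutyl member's barrier less the formyl member's) goes from +2.0 kcal/mol to +1.6 kcal/mol and so moves by 0.4 kcal/mol.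

Among 837 counted pairs that 758 reactions of the class form, barriers move by 0.8 kcal/mol in the median, gaps by 0.3 kcal/mol, each taken without its sign; in eight of ten pairs the gap moves by 0.6 kcal/mol at most; taken over the 487 pairs whose gap is called in the gas phase: the same order in the conductor-like model of toluene in 440, the other order in none, too close to call in 47; this pair is one of those counted.

Should a further pair of this class come up, what the gap is in the gas phase serves as the estimate in the conductor-like model of toluene, and eight of ten stay within 0.6 kcal/mol of that; a barrier by itself moves by 0.8 kcal/mol in the median, at least twice as far as a gap (0.3 kcal/mol); the 0.6 kcal/mol comes from the spread of the gaps' moves and says nothing of the error of the continuum model.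

The gap of this pair moves by 0.4 kcal/mol, which lies within the 0.6 kcal/mol that covers eight cases of ten; the formyl member has the lower barrier in the gas phase and in the conductor-like model of toluene alike: the order holds.

How often such an estimate holds was counted on some computed cases of the class; for further cases it may hold less often.

The gas-phase barriers are better taken from ωB97M-V/def2-TZVP, which on the same geometries gives 18.6 kcal/mol for the formyl member and 20.5 kcal/mol for the cyclobutyl member.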